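Notes to self on one step: `CC[CH2:6][C@H:8](CC)[N+:4](C)(C)[O-:2]>>CC/[CH:6]=[CH:8]\CC.C[N:4](C)[OH:2]`.

On sight of these structures the forecaster reasoned that the oxide oxygen O2 would be strongly basic. It reasoned that H6 would sit midway between C6 and O2 at the transition state, with the two distances equal.

Reading the drawing for myself: N4 carries the formal positive charge, two methyl groups, C8 and O2, and O2 carries the formal negative charge. C8 bears an ethyl group. Its neighbour C6 bears another ethyl group and H6. On the right of the arrow the two ethyl groups stand cis across C6-C8. So H6-O2 forms, H6-C6 breaks, C8-N4 breaks and C6-C8 rises to a double bond.

The step drawn here, read from left to right, is a Cope elimination.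

Back to the forecast. The forecaster reasoned that forming the cis alkene would carry some cost, and that the cost should nudge the barrier upward. It pictured both ethyl groups on the same side in the transition state. The forecaster judged that the charge-separated reactant would be high in energy and that the neutral products would be stabilised. It concluded that the transition state should stand at the centre of the path. The forecaster concluded with one figure for the barrier and one for each of the two distances to H6.

Now the calculation, one item at a time. The saddle point carries a single imaginary frequency of 930i cm-1, and the path runs in one stage.

The carbon side of the transfer opens the path with H6-C6 at 1.10 Å at the reactant end of the path, then comes H6-C6 at 1.31 Å at the transition state. The forecast of 1.30 Å for H6-C6 came out 0.01 Å too short, which counts as a hit.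

The oxygen side has H6-O2 at 1.30 Å, and the forecast of 1.30 Å for H6-O2 came out exactly right, which counts as a hit.

For the third changing bond the sequence is C8-N4 at 1.56 Å at the reactant end of the path, then C8-N4 at 2.14 Å at the transition state.

What moves in the imaginary mode? Of the stretching of the three forming and breaking bonds in the imaginary mode, H6-O2 makes up 54%, and of the stretching of the three forming and breaking bonds in the imaginary mode, C8-N4 makes up 1%.

A word on the yardstick for what comes next: the bond orders are of Wiberg's kind, in the IAO basis and the charges are IAO charges, at B3LYP-D3(BJ)/def2-SVP. Between the two alkene carbons the optimised structure has a C6-C8 bond order of 1.33 at the transition state. The bond order of C8-N4 at the transition state, 0.37, is smaller than that of H6-C6, 0.49.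

Now the charges on the oxide pair. The oxygen opens with a charge of -0.71 e on O2 at the reactant end of the path and stands at a charge of -0.50 e on O2 at the transition state. The nitrogen opens with a charge of 0.28 e on N4 at the reactant end of the path and stands at a charge of 0.10 e on N4 at the transition state.

How far has each bond come? C8-N4 stands at 57% of its change in bond order. For the two bonds to the moving hydrogen, at the transition state, H6-C6 and H6-O2 are about equally far along, and along the path H6-C6 and H6-O2 change together. As for the whole step, the three forming and breaking bonds have made 50% of their change in bond order on average at the transition state, next to a synchronicity of 0.92 at the transition state. The blind forecast that the transition state would be central holds: the saddle point is central.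

Last question: how high is the saddle point? For the energies, what follows is electronic energy at ωB97M-V/def2-TZVP on geometries from B3LYP-D3(BJ)/def2-SVP in the gas phase, with each barrier counted from the reactant at its lowest located minimum, wherever nothing else is named. One set of structures, the saddle point and the minima on both sides as optimised at B3LYP-D3(BJ)/def2-SVP, gives a barrier in electronic energy above the reactant at its lowest located minimum in the gas phase of 16.7 kcal/mol at B3LYP-D3(BJ)/def2-SVP, 19.2 kcal/mol at B3LYP/6-31G(d), 21.5 kcal/mol at PBE0-D3(BJ)/def2-TZVP, 25.4 kcal/mol at ωB97X-D/def2-TZVP and 26.6 kcal/mol at ωB97M-V/def2-TZVP. The blind forecast of 28.0 kcal/mol for the barrier in electronic energy above the reactant at its lowest located minimum at ωB97M-V/def2-TZVP//B3LYP-D3(BJ)/def2-SVP in the gas phase came out 1.4 kcal/mol too high, which counts as a hit.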